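`O=[S@@:4]1[CH2:6][CH:5]=[CH:7][C@H:1](C2CCC2)[O:9]1`

Let us start with the ring on the board. Six atoms close it: S4, C6, C5, C7, C1 and O9. S4 carries a doubly bonded oxygen outside the ring, and its two ring neighbours are O9 and the methylene carbon C6. C1, the other neighbour of O9, carries one hydrogen and a cyclobutyl group. Its ring neighbour C7 is joined to C5 by the one carbon-carbon double bond of the ring. The four-membered ring of the cyclobutyl group is drawn alike on both sides of the arrow. Here is the reaction as drawn: `O=[S@@:4]1[CH2:6][CH:5]=[CH:7][C@H:1](C2CCC2)[O:9]1>>O=[S:4]=[O:9].C1CC(/[CH:1]=[CH:7]/[CH:5]=[CH2:6])C1`. As drawn, from left to right, this step is a retro-hetero-Diels-Alder loss of sulfur dioxide from a sultine to a diene.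

We read off the right-hand side what has to happen to the ring. Two bonds break, C6-S4 and C1-O9. C5-C7 drops to a single bond, while C6-C5 and C7-C1 each rise to a double bond. O9-S4 rises to a double bond, so S4 leaves with its two oxygens and nothing else. The four carbons C1, C7, C5 and C6 leave as one chain, with the cyclobutyl group still on C1.

What we want from the path are heights and places, and for these we need our terms. Unless something else is named, an energy here is an electronic energy at B3LYP-D3(BJ)/def2-SVP in the gas phase, and a barrier is counted from the minimum at the reactant end of the path. The bond orders are of Wiberg's kind, in the IAO basis.

We walk from the reactant end now, watching the atoms that lose their partners: C6 and S4, C1 and O9. How long are C6-S4 and C1-O9 on the climb, and how high does the energy stand there? At 26% of the stretch of the path in which the bonds change the electronic energy at B3LYP-D3(BJ)/def2-SVP in the gas phase is 13.2 kcal/mol above the minimum at the reactant end of the path, with C6-S4 at 2.08 Å (bond order 0.64), C1-O9 at 1.69 Å (0.71). How high is the pass over which the ring has to go? The calculation finds a barrier in electronic energy above the minimum at the reactant end of the path at B3LYP-D3(BJ)/def2-SVP in the gas phase that comes to 19.1 kcal/mol. Beside it we write a barrier in electronic energy above the minimum at the reactant end of the path at ωB97M-V/def2-TZVP//B3LYP-D3(BJ)/def2-SVP in the gas phase that comes to 22.7 kcal/mol. And where on the way does the transition state lie? The transition state comes at 47% of the stretch of the path in which the bonds change. Judged by how far the bond changes have come at the transition state, 56% on average (under 40% early, over 60% late), the transition state is central; the per cent of the stretch says where it lies on the way, which is another measure. Along the path the bonds change in one stage.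

Now we turn back to the two breaking bonds. What do C6-S4 and C1-O9 show at the middle of the stretch? At 50% of the stretch of the path in which the bonds change the electronic energy at B3LYP-D3(BJ)/def2-SVP in the gas phase is 19.0 kcal/mol above the minimum at the reactant end of the path, with C6-S4 at 2.27 Å (bond order 0.40), C1-O9 at 2.02 Å (0.33). At 50% of that stretch the path is not yet at its end: the energy there lies 11.2 kcal/mol above the minimum at the product end of the path. For the whole step we write a 7.8 kcal/mol reaction energy in electronic energy between the minima at the two ends of the path at B3LYP-D3(BJ)/def2-SVP in the gas phase.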